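Start with the groups on the reacting atoms in `C[Si](C)(C)O[C:4]1=[CH:9][CH2:1][N:8]=[N:7][C@H:2]1C>>C[Si](C)(C)O/[C:4](=[CH:2]/C)[CH:9]=[CH2:1].[N:7]#[N:8]`. C2 carries a methyl group and one hydrogen, and it is a stereocentre as drawn. Its neighbour C4 carries the trimethylsilyloxy group, attached through oxygen. C9, the other end of the carbon-carbon double bond, bears one hydrogen. C1 is a methylene next to C9, with no group on it. N7 and N8 carry no groups.

The reactant is a six-membered ring holding one nitrogen-nitrogen double bond and one carbon-carbon double bond. The products are an open-chain diene and dinitrogen.

C2-N7 breaks and C1-N8 breaks, which opens the ring and releases N7 and N8 as dinitrogen. N8-N7 rises to a triple bond. C4-C9 drops to a single bond. C2-C4 rises to a double bond, and C9-C1 rises to a double bond. C1 is now the methylene end of the diene. C4 keeps its oxygen and stands between the two new double bonds. C2 is no longer a stereocentre, and the new double bond at C2 is drawn with the oxygen and the methyl group on opposite sides.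

This reaction's class has a card (the numbers of one class's reactions, counted together), which rests on 42 reactions of our own computing; each is, as drawn, a retro-Diels-Alder loss of dinitrogen from a 3,6-dihydropyridazine to a diene; all of them start from a 3,6-dihydropyridazine with groups beside nitrogen and on the double bond; where a reaction has more than one path, the card counts the one that forms the new stereogenic double bond in the (E) form. Energies are electronic energies at ωB97M-V/def2-TZVP//B3LYP-D3(BJ)/def2-SVP in the gas phase; a barrier counts from the minimum at the reactant end of the path. On the card the middle eight tenths of the barriers run from 9.9 kcal/mol to 16.7 kcal/mol, around a median of 12.5 kcal/mol. The card checks itself: one member is left out and estimated by the median of the rest, and so each in turn; the mean miss is 2.3 kcal/mol, and for 45% of the members the estimate comes within two kcal/mol. Without this reaction in the count the card's median, its estimate, is 12.3 kcal/mol. The barrier that the calculation finds for this reaction is 17.3 kcal/mol. That lies over the upper end of the span of the card's middle eight tenths. The estimate stands 5.0 kcal/mol too low, which is larger than the 2.3 kcal/mol that the card errs by on the mean. For the two breaking bonds the card keeps two counts: one of the shorter and one of the longer in each reaction; at the saddle point, in eight of ten of the card's reactions the shorter breaking bond (C1-N8 here) measures between 1.66 Å and 1.85 Å; the card's estimate is 1.76 Å, the calculated length 1.83 Å; in eight of ten of the card's reactions the longer breaking bond (C2-N7 here) measures between 1.85 Å and 1.96 Å; the card's estimate is 1.89 Å, the calculated length 1.88 Å.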